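`C[B:7](C)[CH2:9]/[CH:4]=[CH:3]/c1ccc([N+](=O)[O-])cc1`

A: On the left, boron B7 carries two methyl groups and the methylene carbon C9. C9 is joined to C4, C4 is double-bonded to C3, and C3 holds one hydrogen and a phenyl ring with a nitro group para to the chain.

B: And what stands on the right?

A: Drawn with labels, the step is `C[B:7](C)[CH2:9]/[CH:4]=[CH:3]/c1ccc([N+](=O)[O-])cc1>>C[B:7](C)[C@@H:3](c1ccc([N+](=O)[O-])cc1)[CH:4]=[CH2:9]`

B: So boron now sits on C3, the carbon that bears the ring, and C9 has become a terminal methylene.

A: Yes. B7-C3 forms and B7-C9 breaks. C9-C4 rises to a double bond, and C4-C3 drops to a single bond. The two methyl groups stay on boron, and the ring stays on C3.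

B: What class does that put it in?

A: The step drawn here, read from left to right, is a 1,3-borotropic shift of an allylboron compound.

B: Where do the geometries come from?

A: The saddle point and the minima on both sides were optimised at B3LYP-D3(BJ)/def2-SVP, in the gas phase. Every other level here is a single point on those geometries.

B: Then two questions are open. How high is the barrier at the geometry's own level, and what do the other levels give for this one saddle point?

A: Barriers are counted from the reactant at its lowest located minimum; unless something else is named they are given in electronic energy, in the gas phase, at B3LYP-D3(BJ)/def2-SVP. The calculation finds a barrier of 16.2 kcal/mol in electronic energy above the reactant at its lowest located minimum at B3LYP-D3(BJ)/def2-SVP in the gas phase.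

B: And the single point at B3LYP/def2-SVP, which carries no dispersion term?

A: That one yields a barrier of 19.2 kcal/mol in electronic energy above the reactant at its lowest located minimum at B3LYP/def2-SVP//B3LYP-D3(BJ)/def2-SVP in the gas phase.

B: What about the other functional, PBE0-D3(BJ)/def2-SVP?

A: There we have a barrier of 11.0 kcal/mol in electronic energy above the reactant at its lowest located minimum at PBE0-D3(BJ)/def2-SVP//B3LYP-D3(BJ)/def2-SVP in the gas phase.

B: Now the two ends of the step. What separates the allylboron reactant from its product at each level?

A: The geometry's own level has a reaction energy in electronic energy between the separate, relaxed molecules of the two sides at B3LYP-D3(BJ)/def2-SVP in the gas phase that comes to 6.0 kcal/mol. Next comes a reaction energy in electronic energy between the separate, relaxed molecules of the two sides at B3LYP/def2-SVP//B3LYP-D3(BJ)/def2-SVP in the gas phase that comes to 8.9 kcal/mol. The remaining single point has a reaction energy in electronic energy between the separate, relaxed molecules of the two sides at PBE0-D3(BJ)/def2-SVP//B3LYP-D3(BJ)/def2-SVP in the gas phase that comes to 6.1 kcal/mol.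

B: Back to the barrier, then. What does each change of level do to it, in the same order?

A: At B3LYP-D3(BJ)/def2-SVP, in electronic energy, the D3(BJ) dispersion term lowers the barrier, counted from the reactant at its lowest located minimum, by 3.0 kcal/mol. Going from B3LYP-D3(BJ)/def2-SVP to PBE0-D3(BJ)/def2-SVP//B3LYP-D3(BJ)/def2-SVP, in electronic energy in the gas phase, lowers the barrier, counted from the reactant at its lowest located minimum, by 5.2 kcal/mol.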